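Ethyl on one ketene, isopropyl on the other, each on the end carbon of its ketene: `CC[CH:3]=[C:4]=O.CC(C)C=[C:5]=[O:7]>>CC[C@@H:3]1[C:4](=O)[O:7]/[C:5]1=C/C(C)C`.

As drawn, from left to right, this step is a [2+2] cycloaddition of two ketenes to a 4-alkylidene beta-lactone (the diketene type).

Take the left-hand molecule, ethylketene. C3 is its end carbon: it bears the ethyl group and one hydrogen, and it is double-bonded to C4. C4 is the carbonyl carbon of this ketene, and its oxygen carries no label because that oxygen stays where it is, on C4. The right-hand molecule, isopropylketene, is labelled at its other end. C5 is its carbonyl carbon, double-bonded on one side to O7 and on the other to an unlabelled carbon, which bears the isopropyl group and one hydrogen. The isopropyl group therefore stands one atom away from C5, while the ethyl group stands directly on C3.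

Two bonds form. C3-C5 joins the end carbon of ethylketene to the carbonyl carbon of isopropylketene. C4-O7 joins the carbonyl carbon of ethylketene to the oxygen of isopropylketene. The two ketenes thus meet head to tail, each giving two adjacent atoms to the new bonds. C3-C4 drops to a single bond, and C5-O7 drops to a single bond. Both molecules keep all their atoms, and the drawn product holds every atom of the two ketenes.

What is new in the product is a four-membered ring of C3, C4, O7 and C5. C3 is now a stereocentre with ethyl and hydrogen on it, C4 keeps its carbonyl oxygen, and C5 has a double bond out of the ring to the carbon with the isopropyl group.

Counted from the separated molecules: electronic energies, gas phase, geometries from B3LYP-D3(BJ)/def2-SVP throughout. The barrier of this step: 24.9 kcal/mol at B3LYP/def2-SVP; 18.7 kcal/mol at B3LYP-D3(BJ)/def2-SVP; the move, -6.2 kcal/mol. In its class, 266 steps computed alike, the same change comes to -6.1 kcal/mol in the median and to between -7.6 kcal/mol and -4.8 kcal/mol in eight of ten: this step lies inside that span. For a next step of this class computed alike: add the class's median to the barrier at B3LYP/def2-SVP and allow for 1.5 kcal/mol: so near the sum came to the barrier at B3LYP-D3(BJ)/def2-SVP in eight of ten or more of these steps. For this step the sum is 18.8 kcal/mol and the barrier at B3LYP-D3(BJ)/def2-SVP 18.7 kcal/mol: 0.1 kcal/mol apart, within the allowance.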